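Question: which bonds have to be broken and made, and between which labelled atoms, in the step `COC(=O)[C@@:4]12C[C@@H](C(F)(F)F)[C@@H:8]([CH:9]=[CH:6]1)[O:3][C:2]2=O>>COC(=O)[C:4]1=[CH:6][CH:9]=[CH:8][C@H](C(F)(F)F)C1.O=[C:2]=[O:3]`?

As drawn, from left to right, this step is a retro-Diels-Alder loss of carbon dioxide from the bicyclic adduct of a 2-pyrone and an alkene.

Bonds C4-C2 and C8-O3 have to break, and these two bonds are all that tie the atoms of the departing molecule to the rest of the reactant. No bond forms between atoms that stand unbonded in the reactant. The new features of the product side are double bonds between atoms that are already joined. C4-C6 rises to a double bond. C9-C8 rises to a double bond. O3-C2 rises to a double bond. C6-C9 drops to a single bond.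

The reactant, `COC(=O)[C@@:4]12[CH:6]=[CH:9][C@@H:8]([O:3][C:2]1=O)[C@H](C(F)(F)F)C2`, is one bicyclic molecule in which C4 and C8 are the bridgehead carbons. Three bridges of two atoms each join them: C6 and C9, a pair of saturated ring carbons, and C2 with O3. C2 also carries a carbonyl oxygen.

The product side holds two molecules. The first, `COC(=O)C1=CC=C[C@H](C(F)(F)F)C1`, is a six-membered ring of carbon atoms with two ring double bonds. The second, `O=[C:2]=[O:3]`, is carbon dioxide, with C2 at its centre and O3 as one of its two oxygens.

At the reacting atoms, C4 carries the methyl ester group and C8 carries one hydrogen. The trifluoromethyl group stands on the ring carbon bonded to C8. In the reactant, C4 and C8 are drawn as stereocentres; in the ring product, each is a carbon of a double bond.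

A reaction energy here is the product side's energy less the reactant side's, taken between the separate, relaxed molecules of the two sides; throughout this class one molecule becomes two; energies, geometries and harmonic frequencies alike come from B3LYP-D3(BJ)/def2-SVP, gas phase. For this step the calculation gives a reaction energy of -9.8 kcal/mol in electronic energy and of -13.0 kcal/mol with zero-point energy: its correction is -3.2 kcal/mol. Zero-point energy is what vibrations hold even at absolute zero; one molecule ends as two, so some vibrations have turned into free motion, and the product side holds less zero-point energy. Class aside, over 8,144 computed steps in which one molecule becomes two, none larger than 24 non-hydrogen atoms, the middle one of the corrections is -3.8 kcal/mol; four in five stay between -5.0 kcal/mol and -2.4 kcal/mol; so a step of no known class is estimated by its electronic reaction energy less 3.8 kcal/mol, with 1.4 kcal/mol as the margin. Counting this class alone, 384 steps give a median correction of -3.6 kcal/mol, four in five between -3.8 kcal/mol and -3.1 kcal/mol; the step told here stands inside that range. Knowing the class sharpens the estimate: take 3.6 kcal/mol off the electronic reaction energy of a further step to reach the one with zero-point energy, margin 0.5 kcal/mol, that range's farthest reach from its median; both margins are on the correction between the two kinds of energy, neither on the level's own error. For this step the coarser estimate is -13.6 kcal/mol, the computed value -13.0 kcal/mol: 0.6 kcal/mol away, inside the coarser rule's margin of 1.4 kcal/mol. The class's rule on this step: -9.8 kcal/mol less 3.6 kcal/mol gives -13.4 kcal/mol, 0.4 kcal/mol from the computed -13.0 kcal/mol, inside the class's margin of 0.5 kcal/mol; the nearer estimate is the class's.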